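Groups first, read straight off the drawing: `C[Si](C)(C)C[C:7]([N-:5][N+:2]#[C:4]C)=[O:9]>>C[Si](C)(C)C[c:7]1[n:5][n:2][c:4](C)[o:9]1`. C4 carries a methyl group, and its other bond is the triple bond to N2. C7 carries a methylene carbon, and that methylene carbon carries a trimethylsilyl group, so the silicon does not sit on a reacting atom: it stands one carbon away from C7. N2 and N5 carry no substituent and no hydrogen; N2 is bonded to C4 and N5, and N5 is bonded to N2 and C7. O9 is bonded to C7 alone, by a double bond. The formal charges as drawn are plus on N2 and minus on N5, so the molecule is neutral overall. Written plainly, the reactant is `CC#[N+][N-]C(=O)C[Si](C)(C)C`: an open chain running C4, N2, N5, C7, O9, with the methyl group at the C4 end and the silylated methylene group on C7, the atom next to the O9 end.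

The step drawn here, read from left to right, is a ring closure of an N-acyl nitrile imine to a 1,3,4-oxadiazole.

Now the account of the bonds, note to self. The two ends of that chain meet: C4-O9 forms, and that is the one new bond of the step. No bond breaks outright. The rest is a reshuffling of bond orders along the chain. C7-O9 drops to a single bond. N5-C7 rises to a double bond. C4-N2 goes from the triple bond of the drawing to the double bond of the ring. Both formal charges are gone on the product side.

The product is `C[c:4]1[n:2][n:5][c:7](C[Si](C)(C)C)[o:9]1`, a five-membered ring of two carbons, two nitrogens and one oxygen. Walking round it: O9, C4, N2, N5, C7, and back to O9. The oxygen lies between the two carbons and the two nitrogens are neighbours. The substituents stay where they were, the methyl group on C4 and the trimethylsilylmethyl group on C7, and the drawing changes nothing at the silicon. No atom enters or leaves, so reactant and product are isomers.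

Counted from the minimum at the reactant end of the path, the energies are electronic, at B3LYP-D3(BJ)/def2-SVP in the gas phase; how far a bond has come is measured by the share made of its change in Wiberg bond order from end to end of the path. 6.5 kcal/mol up to the saddle point, -31.9 kcal/mol from end to end of the path. The saddle point has C4-O9 at 2.32 Å (bond order 0.20). At the saddle point the forming bond has come 15% of its way; its class, 97 steps computed alike, has a median of 16%, with eight of ten from 15% to 17%: this step lies at the lower edge of that span, within a point of its end. Halved at the median of their reaction energies, -31.8 kcal/mol, these steps show a median of 16% at the saddle points of the more downhill half and of 16% in the other half: within a point of each other: in this class the two halves do not part; this step is of the more downhill half. Beside two other classes computed alike, from the most downhill on, each with its median reaction energy and the median of how far the bonds have come at its saddle points: 154 steps of the kind a 1,3-dipolar cycloaddition of an azide to an alkyne: -66.5 kcal/mol, 22%; this step's own class, 97 steps: -31.8 kcal/mol, 16%; 72 steps of the kind a [2,3]-sigmatropic rearrangement of a propargylic sulfenate to an allenyl sulfoxide: +4.1 kcal/mol, 50%. Eight of ten or more of the steps of this step's class keep within one point of its median; allow for as much on a next step of the class. B3LYP-D3(BJ)/def2-SVP puts this step's reaction energy too high: on the same geometries ωB97M-V/def2-TZVP gives -40.4 kcal/mol. At ωB97M-V/def2-TZVP the median reaction energy for this step's class would be about -41 kcal/mol in place of -31.8 kcal/mol. At ωB97M-V/def2-TZVP the median reaction energy for the [2,3]-sigmatropic rearrangement of a propargylic sulfenate to an allenyl sulfoxide would be about -4 kcal/mol in place of +4.1 kcal/mol, so over half of the steps counted for it are downhill, not uphill.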